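Two bonds have to be made in `CC/[CH:4]=[N+:2](/C)[CH2-:3].C[C:1](C(F)(F)F)=[CH2:7]>>CC[C@@H:4]1[N:2](C)[CH2:3][CH2:7][C@:1]1(C)C(F)(F)F`: C4-C1 and C3-C7. No bond is drawn as breaking outright; C4-N2 and C1-C7 are drawn double on the left, and each drops to a single bond. In the left-hand molecule N2 stands between C4 and C3 and carries a methyl group and a formal positive charge. C3 is a methylene end with a formal negative charge, and C4 bears an ethyl group and one hydrogen. In the right-hand molecule C7 is a methylene end, and C1 bears a methyl group and a trifluoromethyl group. C4 is joined to C1 and C3 to C7, so a ring closes. The ring of the drawn product holds five atoms, N2, C3, C7, C1 and C4, and N2 and C3 carry no formal charge in it. C4 and C1 are its two stereocentres, C4 with the ethyl group and C1 with the methyl and trifluoromethyl groups.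

As drawn, from left to right, this step is a 1,3-dipolar cycloaddition of an azomethine ylide to an alkene.

The drawing leaves open where the transition state stands on the path, how high it stands, and what has become of the forming bonds there. Throughout, energies are given in electronic energy at B3LYP-D3(BJ)/def2-SVP in the gas phase and a barrier is counted from the complex of the two partners, unless something else is named. Likewise, charges are IAO charges and bond orders are Wiberg bond orders in the IAO basis.

The atoms to look at on the way up are C4 and C1, and C3 and C7: at 25% of the stretch of the path in which the bonds change, the electronic energy at B3LYP-D3(BJ)/def2-SVP in the gas phase is 2.6 kcal/mol above the complex of the two partners, with C4-C1 at 2.69 Å (bond order 0.17), C3-C7 at 2.48 Å (0.24). Where does the transition state lie? The transition state comes at 30% of the stretch of the path in which the bonds change. How high does it stand? The calculation gives a 2.7 kcal/mol barrier above the complex of the two partners, in electronic energy at B3LYP-D3(BJ)/def2-SVP in the gas phase. Beside it stands a 4.7 kcal/mol barrier above the complex of the two partners, in electronic energy at ωB97M-V/def2-TZVP//B3LYP-D3(BJ)/def2-SVP in the gas phase. How far have the two forming bonds changed at that transition state? At the transition state the two forming bonds stand, on average, at 22% of their change in bond order; under 40% counts as early and over 60% as late, so it is early; the per cent of the stretch measures something else, the place on the way. Along the path the bonds change in one stage.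

Then the bonds to look at are C4-C1 and C3-C7: at 74% of the stretch of the path in which the bonds change, the electronic energy at B3LYP-D3(BJ)/def2-SVP in the gas phase is 21.8 kcal/mol below the complex of the two partners, with C4-C1 at 2.16 Å (bond order 0.66), C3-C7 at 1.74 Å (0.89). The path goes on beyond the point at 74% of that stretch: the energy there is still 34.4 kcal/mol above the minimum at the product end of the path. The step has a -56.2 kcal/mol reaction energy between the minima at the two ends of the path, in electronic energy at B3LYP-D3(BJ)/def2-SVP in the gas phase.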